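`C[N:1]([CH:6]=[O:8])[Si:7](C)(C)C>>C/[N:1]=[CH:6]/[O:8][Si:7](C)(C)C`

`COC[C:6](=[O:8])[N:1](C)[Si:7](C)(C)C>>COC/[C:6]([O:8][Si:7](C)(C)C)=[N:1]\C`

Read from left to right, both reactions drawn here are of one class: each is a 1,3-shift of a silyl group from nitrogen to oxygen.

The single change between the two structures stands on C6: the hydrogen member carries a hydrogen atom there, and the methoxymethyl member carries a methoxymethyl group, joined to C6 through its methylene carbon. The rest of the two reactants is identical. Each is a tertiary amide in which N1 bears a methyl group and a trimethylsilyl group and is bonded to the carbonyl carbon C6, whose oxygen is O8. The hydrogen member starts from a formamide, the methoxymethyl member from a methoxyacetamide. In both reactions, the silicon atom Si7 changes partners and keeps its three methyl groups: the Si7-O8 bond forms and the Si7-N1 bond breaks. In the same step, N1-C6 rises to a double bond and C6-O8 drops to a single bond. C6 keeps all its partners and lies directly next to N1 and O8, the two atoms that exchange the silicon. The products are silyl imidates, with a trimethylsilyloxy group on C6 and a methyl group as the one substituent on N1.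

Each structure is the one optimised at B3LYP-D3(BJ)/def2-SVP, whatever the level of its energy; the two barriers have one kind of zero: the reactant at its lowest located minimum; a gap is called only where it is larger than 1.0 kcal/mol; every barrier below is an electronic energy in the gas phase.

The hydrogen member comes to a barrier of 21.4 kcal/mol at B3LYP-D3(BJ)/def2-SVP, the methoxymethyl member to one of 17.9 kcal/mol; the gap is 3.5 kcal/mol, and the lower barrier is the methoxymethyl member's.

At ωB97M-V/def2-TZVP, the hydrogen member has a barrier of 18.8 kcal/mol and the methoxymethyl member one of 15.9 kcal/mol, a gap of 2.9 kcal/mol with the methoxymethyl member as the lower.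

The change from B3LYP-D3(BJ)/def2-SVP to ωB97M-V/def2-TZVP moves the hydrogen member's barrier by -2.6 kcal/mol and the methoxymethyl member's by -2.0 kcal/mol; the gap between the two, counted as the methoxymethyl member's barrier less the hydrogen member's, changes from -3.5 kcal/mol to -2.9 kcal/mol, by 0.6 kcal/mol.

Over 244 counted pairs, made of 171 reactions of this class, the same change of level moves a barrier by 2.1 kcal/mol in the median and a pair's gap by 0.4 kcal/mol, sizes without sign; eight of ten gaps move by 0.8 kcal/mol or less; counted over the 162 pairs whose gap is called at B3LYP-D3(BJ)/def2-SVP: the same order at ωB97M-V/def2-TZVP in 134, the other order in none, too close to call in 28; the count holds this pair too.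

With a further pair of the class in view, the gap at ωB97M-V/def2-TZVP is estimated as the gap at B3LYP-D3(BJ)/def2-SVP, plus or minus 0.8 kcal/mol in eight cases of ten; against a gap's 0.4 kcal/mol, a barrier's own median move is 2.1 kcal/mol: twice as much or more; the 0.8 kcal/mol comes from the spread of the gaps' moves and holds nothing of the error of either level.

With 0.6 kcal/mol, the move of this pair's gap lies within the 0.8 kcal/mol that eight of ten keep; the order of the two holds, with the methoxymethyl member the lower at B3LYP-D3(BJ)/def2-SVP as at ωB97M-V/def2-TZVP.

How often such an estimate holds was counted on some computed cases of the class; for further cases it may hold less often.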